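What happens to this bridged molecule as it gives up carbon dioxide, and how high is the climb?

Let us start at the reactant end of the path and read the structures as drawn: `O=[C:1]1[C@@H:9]2[C:8](c3ccccc3)=[CH:3][C@H:7]([O:10]1)[CH:4]=[C:5]2CO>>O=[C:1]=[O:10].OC[c:5]1[cH:9][c:8](-c2ccccc2)[cH:3][cH:7][cH:4]1`. As drawn, from left to right, this step is a retro-Diels-Alder loss of carbon dioxide from the bicyclic adduct of a 2-pyrone and an alkyne.

Take the left side atom by atom. C1 is the carbonyl carbon, and it is joined to C9 and to O10. O10 in turn is joined to C7. So C1 and O10 form a bridge that spans from C9 to C7 across a ring of carbon atoms, which runs C9, C8, C3, C7, C4, C5 and back to C9. That ring holds two double bonds, C8-C3 and C5-C4. C8 carries the phenyl group, C5 carries the hydroxymethyl group, and the bridgeheads C9 and C7 each carry one hydrogen.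

Now the right side. C1 and O10 have gone off as carbon dioxide, and the carbon ring remains as a benzene ring with the phenyl group and the hydroxymethyl group on it. Two bonds break on the way, C9-C1 and C7-O10. O10-C1, single on the left, rises to a double bond in carbon dioxide. No hydrogen changes its place between the two sides.

Two things stay open until we walk the path: the place of the transition state, and the order in which the two breaking bonds give way.

One convention holds for all that comes: the level is B3LYP-D3(BJ)/def2-SVP in the gas phase and the energies are given in electronic energy, unless something else is named; a barrier is counted from the minimum at the reactant end of the path. For the bonds, bond orders are Wiberg bond orders in the IAO basis and charges are IAO charges.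

Look at C9-C1 and C7-O10 here: at 5% of the stretch of the path in which the bonds change the electronic energy at B3LYP-D3(BJ)/def2-SVP in the gas phase is 5.0 kcal/mol above the minimum at the reactant end of the path, with C9-C1 at 1.56 Å (bond order 0.88), C7-O10 at 1.62 Å (0.77).

Where does the transition state lie? The transition state comes at 32% of the stretch of the path in which the bonds change. The climb to it comes out as an 11.4 kcal/mol barrier in electronic energy above the minimum at the reactant end of the path at B3LYP-D3(BJ)/def2-SVP in the gas phase. Next to that figure stands a 16.4 kcal/mol barrier in electronic energy above the minimum at the reactant end of the path at ωB97M-V/def2-TZVP//B3LYP-D3(BJ)/def2-SVP in the gas phase.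

And do C9-C1 and C7-O10 change together or one after the other? Along the path C9-C1 lags behind C7-O10. Along the path the bonds change in one stage. C7-O10 reaches half of its change at 33% of the stretch of the path in which the bonds change, and C9-C1 reaches half of its change at 54% of that stretch.

Look once again at the carbon C9 and its partner C1, and at C7 and its partner O10: at 75% of the stretch of the path in which the bonds change the electronic energy at B3LYP-D3(BJ)/def2-SVP in the gas phase is 9.9 kcal/mol below the minimum at the reactant end of the path, with C9-C1 at 2.09 Å (bond order 0.23), C7-O10 at 2.29 Å (0.06). At 75% of that stretch the path is not yet at its end: the energy there lies 43.4 kcal/mol above the minimum at the product end of the path. The step as drawn comes with a reaction energy of -53.3 kcal/mol in electronic energy between the minima at the two ends of the path at B3LYP-D3(BJ)/def2-SVP in the gas phase.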